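In `CC(=O)/[CH:1]=[N+:8](/C)[O-:2]` the carbon C1 carries an acetyl group and one hydrogen, and it is double-bonded to N8. N8 bears a methyl group and O2, with a formal positive charge on N8 and a formal negative charge on O2. In `CO[C:7]#[CH:4]` a triple bond joins C7, which carries a methoxy group, to C4, which carries one hydrogen. C1 and O2 are the two ends of the nitrone, C4 and C7 are the two ends of the alkyne, and these ends can pair in two ways.

The substituted carbon at oxygen path is drawn as `CC(=O)/[CH:1]=[N+:8](/C)[O-:2].CO[C:7]#[CH:4]>>CO[C:7]1=[CH:4][C@@H:1](C(C)=O)[N:8](C)[O:2]1`. Two bonds form on it, C1-C4 and O2-C7, and the methoxy-bearing C7 stands next to O2 in the ring of `COC1=C[C@@H](C(C)=O)N(C)O1`. The substituted carbon at carbon path is drawn as `CC(=O)/[CH:1]=[N+:8](/C)[O-:2].CO[C:7]#[CH:4]>>CO[C:7]1=[CH:4][O:2][N:8](C)[C@@H:1]1C(C)=O`. Its two new bonds are C1-C7 and O2-C4, and in `CO[C:7]1=[CH:4][O:2][N:8](C)[C@@H:1]1C(C)=O` the methoxy-bearing C7 stands next to C1, the carbon with the acetyl group. Each product is a five-membered ring in which C1-N8 drops to a single bond and the triple bond of the alkyne has become the ring double bond. In both products C1 is a ring carbon with one hydrogen and the acetyl group, and N8 keeps its methyl group.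

Before any calculation, the forecaster reasoned that the lone pair of the methoxy oxygen would feed electron density onto C4. The forecaster reasoned that C4 would then be the nucleophilic end of the alkyne and that C7 could tolerate positive character. The forecaster argued that the acetyl group would withdraw electron density from C1 and would leave O2 as the nucleophilic end of the nitrone. The forecaster judged that C1 with C4 and O2 with C7 would be the matched pairing. The forecaster argued that the other pairing would be mismatched at both ends. The forecaster expected that the substituted carbon at oxygen path would have the lower barrier. It expected a clear gap between the two barriers.

What follows is electronic energy at ωB97M-V/def2-TZVP on geometries from B3LYP-D3(BJ)/def2-SVP in the gas phase, with each barrier counted from the separated molecules, wherever nothing else is named. On the order of the two barriers, the blind forecast that the substituted carbon at oxygen path would have the lower barrier holds: the barrier in electronic energy above the separated molecules at ωB97M-V/def2-TZVP//B3LYP-D3(BJ)/def2-SVP in the gas phase on the substituted carbon at carbon path, 13.6 kcal/mol, is higher than that on the substituted carbon at oxygen path, 9.9 kcal/mol. The blind forecast of 5.0 kcal/mol for the gap by which the substituted carbon at oxygen path would lie below the other, both barriers taken in electronic energy above the separated molecules at ωB97M-V/def2-TZVP//B3LYP-D3(BJ)/def2-SVP in the gas phase, came out 1.3 kcal/mol too large, which counts as a hit. In the calculation, the barrier in electronic energy above the separated molecules at ωB97M-V/def2-TZVP//B3LYP-D3(BJ)/def2-SVP in the gas phase of the substituted carbon at oxygen path lies 3.7 kcal/mol below that of the substituted carbon at carbon path. The substituted carbon at oxygen path is favoured over the substituted carbon at carbon path, of the paths computed.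

Each of these barriers belongs to a saddle point whose reacting atoms form a ring of five atoms, and both saddle points are s-trans at the acetyl group. The charges are IAO charges and the bond orders are of Wiberg's kind, in the IAO basis, at B3LYP-D3(BJ)/def2-SVP. The transition state is early in both paths. For the new bonds, the optimised structure has lengths of 2.17 Å for C1-C4 and 2.23 Å for O2-C7 at the transition state of the substituted carbon at oxygen path. The rival saddle point shows lengths of 2.17 Å for C1-C7 and 2.15 Å for O2-C4 at the transition state of the substituted carbon at carbon path. C1-C7 and O2-C4 are about equally far along at the transition state of the substituted carbon at carbon path. Beside the barriers above stands a second pair: the barrier in electronic energy above the separated molecules at B3LYP-D3(BJ)/def2-SVP in the gas phase on the substituted carbon at oxygen path, 5.7 kcal/mol, is lower than that on the substituted carbon at carbon path, 9.9 kcal/mol. For the finished rings, the reaction energy in electronic energy between the separate, relaxed molecules of the two sides at ωB97M-V/def2-TZVP//B3LYP-D3(BJ)/def2-SVP in the gas phase on the substituted carbon at oxygen path, -62.0 kcal/mol, is lower than that on the substituted carbon at carbon path, -52.9 kcal/mol.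

Attention now moves to the charges at the two saddle points, where O2 meets a different alkyne carbon on each path. The charge on O2 at the transition state of the substituted carbon at oxygen path, -0.47 e, is more negative than that at the transition state of the substituted carbon at carbon path, -0.40 e. At the carbon bearing the acetyl group the calculation has C1 with a charge of -0.07 e at the transition state of the substituted carbon at oxygen path, beside C1 with a charge of -0.09 e at the transition state of the substituted carbon at carbon path. The alkyne carbons carry C4 with a charge of -0.33 e at the transition state of the substituted carbon at oxygen path and C7 with a charge of 0.19 e. Their counterparts are C4 with a charge of -0.27 e at the transition state of the substituted carbon at carbon path and C7 with a charge of 0.11 e. Does the charge on O2 at the transition state go along with the barrier here?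

In this pair the lower barrier in electronic energy above the separated molecules at ωB97M-V/def2-TZVP//B3LYP-D3(BJ)/def2-SVP in the gas phase goes with the more negative charge on O2 at the transition state.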